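Read the groups on the reacting atoms straight off the drawing: `Fc1ccccc1[C:5]#[N+:6][S-:9].C1CC1[C:1]#[CH:4]>>Fc1ccccc1-[c:5]1[n:6][s:9][cH:4][c:1]1C1CC1`. The step drawn here, read from left to right, is a 1,3-dipolar cycloaddition of a nitrile sulfide to an alkyne. What sits on the nitrile sulfide, `Fc1ccccc1[C:5]#[N+:6][S-:9]`? C5 carries a benzene ring, and that ring bears a fluorine on the carbon next to the point of attachment. A triple bond joins C5 to N6, which has a positive formal charge. N6 in turn holds S9, a terminal sulfur with a negative formal charge. And what sits on the alkyne, `[CH:4]#[C:1]C1CC1`? C1 carries a cyclopropyl group, while C4, at the other end of the triple bond, carries one hydrogen. You can see that the two alkyne ends differ, and that raises a question: which end meets which end of the nitrile sulfide? The drawing answers it. C5-C1 forms, joining the aryl-bearing carbon to the cyclopropyl-bearing carbon. S9-C4 forms, joining the sulfur to the carbon with the hydrogen. Now look at the product, `Fc1ccccc1-[c:5]1[n:6][s:9][cH:4][c:1]1C1CC1`. It holds a five-membered ring of three carbons, one nitrogen and one sulfur, and it carries no formal charge. Going round that ring, you meet C5, N6, S9, C4 and C1 in turn. What has become of the two triple bonds? C5-N6 and C1-C4, each triple as drawn in its reactant, now stand as bonds of that ring.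

No structure was relaxed in a solvent model: each such model acts on the gas-phase geometries as they are; barriers are heights above the separated molecules; barriers are told in electronic energy, at B3LYP-D3(BJ)/def2-SVP. In the gas phase this step's barrier is 7.7 kcal/mol; in a conductor-like polarizable continuum model of toluene it is 9.0 kcal/mol, and the shift is +1.3 kcal/mol. Among the steps counted for the class, 413 in all, this change of medium moves the barrier by +1.3 kcal/mol in the median; +1.0 kcal/mol to +2.0 kcal/mol covers eight of ten steps; this step, itself counted, lies within that span. Should a further step of the class come up, add 1.3 kcal/mol to its barrier in the gas phase to estimate the one in the conductor-like model of toluene; that estimate has a margin of 0.7 kcal/mol, the farthest that the span runs from its median; the margin tells how well the one medium's barrier can stand in for the other's, nothing on the continuum model's accuracy; at 0.7 kcal/mol the margin is over half of the median's 1.3 kcal/mol: the rule says which way the barrier shifts rather than how far. Put to this step, the rule gives 7.7 kcal/mol plus 1.3 kcal/mol, or 9.0 kcal/mol: to the tenth the barrier computed in the conductor-like model of toluene; with nothing added the gap would be 1.3 kcal/mol.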